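Student: What happens, bond by bond, in `Cl[C:7]#[N+:3][N-:8]c1ccccc1.c1cc([C:2]#[CH:1])co1>>Cl[c:7]1[n:3][n:8](-c2ccccc2)[cH:1][c:2]1-c1ccoc1`?

Tutor: Start with the bonds that have to be made and broken. Two new bonds have to be made, C7-C2 and N8-C1, and the drawing marks no bond that breaks. Now read the two partners atom by atom. In the left one, C7 carries the chlorine and is joined to N3 by a triple bond; N3 bears a positive formal charge and is joined to N8, which bears a negative formal charge and carries the phenyl group. In the right one, C1 is the end carbon with its hydrogen, C2 is joined to it by a triple bond, and C2 carries the furan ring. Link C7 to C2 and N8 to C1 and a ring closes, with five atoms: C7, N3, N8, C1 and C2. In the drawn product that ring has the chlorine on C7, the phenyl group on N8, the furan ring on C2 and the hydrogen on C1, and both formal charges are gone.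

The step drawn here, read from left to right, is a 1,3-dipolar cycloaddition of a nitrile imine to an alkyne.

The drawing tells us which atoms meet. It leaves the heights and the distances open, and those come from the calculation. From here on, read every energy as electronic energy at B3LYP-D3(BJ)/def2-SVP in the gas phase unless the sentence names something else, and every barrier as measured from the complex of the two partners. For the bonds, bond orders are Wiberg bond orders in the IAO basis.

Keep your eye on the atoms that are to be linked, C7 with C2 and N8 with C1. Once 2% of the stretch of the path in which the bonds change lies behind, the electronic energy at B3LYP-D3(BJ)/def2-SVP in the gas phase has come to 6.4 kcal/mol above the complex of the two partners; C7-C2 measures 2.64 Å (bond order 0.07), N8-C1 measures 2.61 Å (0.07).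

Stay with those atoms as we go along the path. Where does the transition state lie? The transition state is reached at 21% of the stretch of the path in which the bonds change. How high does it stand? The climb comes out as a 7.9 kcal/mol barrier in electronic energy above the complex of the two partners at B3LYP-D3(BJ)/def2-SVP in the gas phase. Beside it stands a 9.3 kcal/mol barrier in electronic energy above the complex of the two partners at ωB97M-V/def2-TZVP//B3LYP-D3(BJ)/def2-SVP in the gas phase.

And how far have the two forming bonds come at that point? At the transition state the two forming bonds stand, on average, at 14% of their change in bond order; under 40% counts as early and over 60% as late, so it is early; the per cent of the stretch measures something else, the place on the way. The path runs in one stage.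

Now go on along the path and return to C7, C2, N8 and C1. Once 99% of the stretch of the path in which the bonds change lies behind, the electronic energy at B3LYP-D3(BJ)/def2-SVP in the gas phase has come to 78.9 kcal/mol below the complex of the two partners; C7-C2 measures 1.48 Å (bond order 1.18), N8-C1 measures 1.46 Å (1.17). From the point at 99% of that stretch the energy has 28.2 kcal/mol yet to fall to the minimum at the product end of the path. The calculation gives a reaction energy of -107.1 kcal/mol in electronic energy between the minima at the two ends of the path at B3LYP-D3(BJ)/def2-SVP in the gas phase.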